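Let us start with what is drawn on the board. In the diene `FC(F)(F)[C:8]([CH:2]=[CH2:3])=[CH2:7]` the trifluoromethyl group sits on C8, and C8 is bonded to the methylene end C7 and to C2, which carries the other methylene end, C3. In the dienophile `CC(=O)/[CH:4]=[CH:9]/Cl` the acetyl group sits on C4, the chlorine sits on C9, and these two carbons share the double bond.

The diene has two ends and the dienophile has two carbons, and two bonds form between them. The product is a six-membered ring. There are two ways to pair the atoms. If C3 bonds to C9 and C7 to C4, then C4 with its acetyl group is joined to C7, one carbon away from C8, and we call the product meta. If C3 bonds to C4 and C7 to C9, then C4 and C8 stand across the ring from each other, and we call the product para.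

Each pairing goes by two names, exo and endo. That gives us four paths, which we take in this order: exo meta to `CC(=O)[C@@H:4]1[CH2:7][C:8](C(F)(F)F)=[CH:2][CH2:3][C@H:9]1Cl`, endo para to `CC(=O)[C@@H:4]1[CH2:3][CH:2]=[C:8](C(F)(F)F)[CH2:7][C@H:9]1Cl`, endo meta to `CC(=O)[C@H:4]1[CH2:7][C:8](C(F)(F)F)=[CH:2][CH2:3][C@@H:9]1Cl` and exo para to `CC(=O)[C@H:4]1[CH2:3][CH:2]=[C:8](C(F)(F)F)[CH2:7][C@@H:9]1Cl`. The exo and endo products of each pairing are drawn as mirror images, but the hand is arbitrary, since each path gives both enantiomers. On every path C2-C8 rises to a double bond. C3-C2 drops to a single bond, and so do C8-C7 and C4-C9. In each transition state the reacting atoms form a ring of six atoms, with the diene s-cis.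

So we have some open questions on the board. How far have the new bonds come at each transition state? Do the two bonds of a pair keep pace with each other? How high is each barrier, and do the meta and para pairings stand apart?

We take the transition states one at a time, and we need a convention for this: by bond order is meant the Wiberg bond order in the IAO basis, by charge the IAO charge, at B3LYP-D3(BJ)/def2-SVP. For C3-C9 and C7-C4 in the exo arrangement, on average the two forming bonds stand at 34% of their change in bond order at the transition state of the exo meta path. For C3-C4 and C7-C9 in the endo arrangement, on average the two forming bonds stand at 34% of their change in bond order at the transition state of the endo para path. Back with C3-C9 and C7-C4, now endo, on average the two forming bonds stand at 33% of their change in bond order at the transition state of the endo meta path. For C3-C4 and C7-C9 in the exo arrangement, on average the two forming bonds stand at 35% of their change in bond order at the transition state of the exo para path. Seen along the reaction coordinate, the transition state is early in all four paths.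

What about the two carbons of the dienophile at these four saddle points? The calculation has -0.10 e on C9 at the transition state of the exo meta path and -0.21 e on C4. The optimised structures then show -0.19 e on C4 at the transition state of the endo para path and -0.11 e on C9. Next come -0.11 e on C9 at the transition state of the endo meta path and -0.20 e on C4. The fourth structure carries -0.20 e on C4 at the transition state of the exo para path and -0.10 e on C9.

Now we want to know how high each path reaches, and here the level is ωB97M-V/def2-TZVP//B3LYP-D3(BJ)/def2-SVP in the gas phase and the energies are given in electronic energy, unless something else is named; a barrier is counted from the separated molecules. The calculation arranges the four paths in rising order of the barrier in electronic energy above the separated molecules at ωB97M-V/def2-TZVP//B3LYP-D3(BJ)/def2-SVP in the gas phase: the endo meta path, 15.6 kcal/mol, and the endo para path, 16.1 kcal/mol, and the exo meta path, 16.4 kcal/mol, and the exo para path, 16.6 kcal/mol, about the same. Across them we find a range of 1.0 kcal/mol between the lowest and the highest value of the barrier in electronic energy above the separated molecules at ωB97M-V/def2-TZVP//B3LYP-D3(BJ)/def2-SVP in the gas phase in the series. Between the two endo paths, the barrier in electronic energy above the separated molecules at ωB97M-V/def2-TZVP//B3LYP-D3(BJ)/def2-SVP in the gas phase of the endo meta path and that of the endo para path lie 0.5 kcal/mol apart, which counts as about the same. On that pair, the endo meta path and the endo para path lie too close to name a winner. For the two paths with the meta pairing, the barrier in electronic energy above the separated molecules at ωB97M-V/def2-TZVP//B3LYP-D3(BJ)/def2-SVP in the gas phase of the exo meta path and that of the endo meta path lie 0.8 kcal/mol apart, which counts as about the same.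

What sets the four transition states apart? We can ask how evenly the two new bonds advance in each. In rising order of the synchronicity at the transition state: the endo para path, 0.76; the endo meta path, 0.83, and the exo para path, 0.83, about the same; the exo meta path, 0.89. And what of C3-C4 and C7-C9 taken one by one? At the transition state of the endo para path, C3-C4 is less advanced than C7-C9.

Turning to the products, the calculation arranges the paths in rising order of the reaction energy in electronic energy between the separate, relaxed molecules of the two sides at ωB97M-V/def2-TZVP//B3LYP-D3(BJ)/def2-SVP in the gas phase: the endo meta path, -51.7 kcal/mol, and the exo meta path, -51.7 kcal/mol, and the endo para path, -51.1 kcal/mol, and the exo para path, -51.1 kcal/mol, about the same.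

We take one more look at the same four transition states. The calculation comes to a barrier on the exo meta path of 9.9 kcal/mol in electronic energy above the separated molecules at B3LYP-D3(BJ)/def2-SVP in the gas phase. Beside it stands a barrier on the endo para path of 9.2 kcal/mol in electronic energy above the separated molecules at B3LYP-D3(BJ)/def2-SVP in the gas phase. Then we have a barrier on the endo meta path of 8.5 kcal/mol in electronic energy above the separated molecules at B3LYP-D3(BJ)/def2-SVP in the gas phase. The fourth entry on the board is a barrier on the exo para path of 10.0 kcal/mol in electronic energy above the separated molecules at B3LYP-D3(BJ)/def2-SVP in the gas phase.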